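The bonds to be made and broken can be read from the drawn step, `C[C:7](Cl)=[CH2:4].Clc1ccc([C:10](=[O:6])[O:2][OH:3])cc1>>C[C@@:7]1(Cl)[CH2:4][O:3]1.Clc1ccc([C:10]([OH:6])=[O:2])cc1`. Three bonds form, C4-O3, C7-O3 and H3-O6, and two break, O3-H3 and O3-O2. C4-C7 drops to a single bond, O2-C10 rises to a double bond and C10-O6 drops to a single bond. O3 passes from `[O:6]=[C:10]([O:2][OH:3])c1ccc(Cl)cc1` to the alkene `C=C(C)Cl`, and H3 passes to O6. The products are `C[C@@]1(Cl)CO1`, which carries a three-membered ring, and `O=C(O)c1ccc(Cl)cc1`. As drawn, from left to right, this step is an epoxidation of an alkene by a peracid (the Prilezhaev reaction).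

How high does the saddle point between these two ends lie? How far does that number move when the kind of energy changes, when the level of theory changes on the same structures, and when a continuum medium enters? The answer needs a convention: unless something else is named, an energy here is an electronic energy at ωB97M-V/def2-TZVP on geometries from B3LYP-D3(BJ)/def2-SVP in the gas phase, and a barrier is counted from the separated molecules.

Bare electronic energy comes first, and the calculation finds a barrier of 24.9 kcal/mol at ωB97M-V/def2-TZVP//B3LYP-D3(BJ)/def2-SVP in the gas phase, in electronic energy, above the separated molecules. With the zero-point term included, the same saddle point shows a barrier of 24.6 kcal/mol at ωB97M-V/def2-TZVP//B3LYP-D3(BJ)/def2-SVP in the gas phase, in electronic energy with zero-point energy, above the separated molecules. Enthalpy brings a barrier of 24.6 kcal/mol at ωB97M-V/def2-TZVP//B3LYP-D3(BJ)/def2-SVP in the gas phase, in enthalpy, above the separated molecules. Passing to free energy in the harmonic treatment, the saddle point carries a barrier of 35.7 kcal/mol at ωB97M-V/def2-TZVP//B3LYP-D3(BJ)/def2-SVP in the gas phase, in free energy (harmonic, 1 atm), above the separated molecules.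

The treatment of low modes after Grimme gives each vibration an entropy between that of a harmonic oscillator and that of a free rotor, closer to the rotor the softer the vibration, while zero-point energy and enthalpy stay harmonic. Under that treatment the saddle point carries a barrier of 37.3 kcal/mol at ωB97M-V/def2-TZVP//B3LYP-D3(BJ)/def2-SVP in the gas phase, in free energy (low modes after Grimme, 1 atm), above the separated molecules.

The standard state is the remaining choice. For the harmonic free energy, the calculation yields a barrier of 33.8 kcal/mol at ωB97M-V/def2-TZVP//B3LYP-D3(BJ)/def2-SVP in the gas phase, in free energy (harmonic, 1 M), above the separated molecules. For the treatment of low modes, the step shows a barrier of 35.4 kcal/mol at ωB97M-V/def2-TZVP//B3LYP-D3(BJ)/def2-SVP in the gas phase, in free energy (low modes after Grimme, 1 M), above the separated molecules.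

Now the structures stay as they are while the method applied to them changes. Keeping the structures of the saddle point and of the minima on both sides as B3LYP-D3(BJ)/def2-SVP gave them, the barrier in electronic energy above the separated molecules in the gas phase is 13.0 kcal/mol at B3LYP-D3(BJ)/def2-SVP, 15.9 kcal/mol at B3LYP/6-31G(d), 12.1 kcal/mol at B3LYP-D3(BJ)/6-31G(d), 17.9 kcal/mol at PBE0-D3(BJ)/def2-TZVP and 24.9 kcal/mol at ωB97M-V/def2-TZVP. Taking the alternatives one at a time, set against B3LYP-D3(BJ)/def2-SVP, B3LYP/6-31G(d)//B3LYP-D3(BJ)/def2-SVP raises the barrier, counted from the separated molecules, by 2.9 kcal/mol, both in electronic energy in the gas phase. For the next one, set against B3LYP-D3(BJ)/def2-SVP, B3LYP-D3(BJ)/6-31G(d)//B3LYP-D3(BJ)/def2-SVP moves the barrier, counted from the separated molecules, by 0.9 kcal/mol, which counts as about the same, both in electronic energy in the gas phase. For the third, set against B3LYP-D3(BJ)/def2-SVP, PBE0-D3(BJ)/def2-TZVP//B3LYP-D3(BJ)/def2-SVP raises the barrier, counted from the separated molecules, by 4.9 kcal/mol, both in electronic energy in the gas phase.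

The last comparison concerns continuum media. For the one solvent, at B3LYP-D3(BJ)/def2-SVP, in electronic energy, a conductor-like polarizable continuum model of acetonitrile in place of the gas phase lowers the barrier, counted from the separated molecules, by 2.5 kcal/mol. Still in that solvent, at B3LYP-D3(BJ)/def2-SVP, in electronic energy, the SMD (solvation model based on density) continuum model of acetonitrile in place of the gas phase lowers the barrier, counted from the separated molecules, by 1.8 kcal/mol. In the second solvent, at B3LYP-D3(BJ)/def2-SVP, in electronic energy, a conductor-like polarizable continuum model of toluene in place of the gas phase lowers the barrier, counted from the separated molecules, by 1.2 kcal/mol. Still there, at B3LYP-D3(BJ)/def2-SVP, in electronic energy, the SMD (solvation model based on density) continuum model of toluene in place of the gas phase moves the barrier, counted from the separated molecules, by 0.6 kcal/mol, which counts as about the same.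

Where does the step lead? The step shows a -54.7 kcal/mol reaction energy at ωB97M-V/def2-TZVP//B3LYP-D3(BJ)/def2-SVP in the gas phase, in electronic energy, between the minima at the two ends of the path. It also shows a -54.9 kcal/mol reaction energy at B3LYP-D3(BJ)/def2-SVP in the gas phase, in electronic energy, between the minima at the two ends of the path.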